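Which bonds change when carbon monoxide meets the substituted carbamic acid below, and what do two kinds of calculation give for the barrier of that step? In `[C-:6]#[O+:7].C[N:9](N)[C:3](=O)O>>C[N:9](N)[C:6](=[O:7])[C:3](=O)O`, the reacting carbon C3 of `C[N:9](N)[C:3](=O)O` bears a doubly bonded oxygen and a hydroxyl group and is joined to N9, which bears a methyl group and an amino group, while `[C-:6]#[O+:7]` offers C6, triple-bonded to O7, with a formal negative charge on C6 and a formal positive charge on O7. The steps classed with this one are steps that start from two molecules, taken from a public data set and computed anew; they share one pattern of bonds with it: a carbon-carbon bond forms, a carbon-nitrogen bond forms, a carbon-nitrogen bond breaks and a carbon-oxygen triple bond becomes a double bond. In the steps of one class the same bonds change and the same ones share an atom; the members have at most 10 non-hydrogen atoms. The carbon of carbon monoxide comes to stand between the two atoms of the N9-C3 bond. C3-C6 forms, N9-C6 forms and N9-C3 breaks, and C6-O7 drops to a double bond. The bonds that form and break link only C3, C6 and N9, and at the saddle point these three atoms form a ring, with O7 outside it. The formal charges are gone in the product `C[N:9](N)[C:6](=[O:7])[C:3](=O)O`, where C6 is an amide carbon bearing O7, N9 and C3, and C3 is a carboxylic acid carbon attached to C6 in place of N9. Barriers from the separated molecules, in electronic energy, in the gas phase, on geometries optimised at B3LYP-D3(BJ)/def2-SVP. From B3LYP/def2-SVP to B3LYP-D3(BJ)/def2-SVP this step's barrier goes from 59.1 kcal/mol to 55.8 kcal/mol: by -3.3 kcal/mol. In its class, 68 steps computed alike, the same change comes to -3.4 kcal/mol in the median and to between -4.0 kcal/mol and -2.9 kcal/mol in eight of ten: this step lies inside that span. For a next step of this class computed alike: add the class's median to the barrier at B3LYP/def2-SVP and allow for 0.6 kcal/mol: in eight of ten or more of these steps the sum lay that near the barrier at B3LYP-D3(BJ)/def2-SVP. With nothing added this step's barriers at B3LYP/def2-SVP and at B3LYP-D3(BJ)/def2-SVP lie 3.3 kcal/mol apart; adding the median gives 55.7 kcal/mol and leaves 0.1 kcal/mol: within the allowance. This step belongs to the 68 steps counted.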